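Question: for the cycloaddition `Br[c:4]1o[cH:3][cH:5][cH:6]1.COC(=O)[CH:8]=[CH2:2]>>COC(=O)[C@H:8]1[C@@:4]2(Br)O[C@H:3]([CH:5]=[CH:6]2)[CH2:2]1`, how high is the barrier at each of the levels applied to one set of optimised structures, and by how much does each differ from the geometry's own level?

Answer. Start from the structures as drawn. The first reactant, `Br[c:4]1o[cH:3][cH:5][cH:6]1`, is a five-membered ring with one oxygen atom. That oxygen is bonded to both C4 and C3. C4 carries the bromine atom, C3 carries a hydrogen atom, and C5 and C6 lie between them on the carbon side of the ring. The second reactant, `COC(=O)[CH:8]=[CH2:2]`, is an alkene. Its C8 bears the methyl ester group, and C2 is an unsubstituted methylene end.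

In the product `COC(=O)[C@H:8]1[C@@:4]2(Br)O[C@H:3]([CH:5]=[CH:6]2)[CH2:2]1` two bonds are new. C4-C8 forms, joining the carbon with the bromine atom to the carbon with the ester group. C3-C2 forms between the two remaining ends. C4-C6 drops to a single bond, C5-C3 drops to a single bond and C8-C2 drops to a single bond, while C6-C5 rises to a double bond. At the saddle point the reacting atoms form a ring of six atoms, with the exo arrangement and with the ester carbonyl group s-cis to the reacting C8-C2 double bond. The saddle point and the minima on both sides were optimised at B3LYP-D3(BJ)/def2-SVP in the gas phase, and every other level is a single point on those structures.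

How high is the barrier at the geometry's own level? What do the other levels give for it, and for the reaction energy? For the energies that answer this, the level is B3LYP-D3(BJ)/def2-SVP in the gas phase and the energies are given in electronic energy, unless something else is named; a barrier is counted from the separated molecules.

The climb at the geometry's own level comes out as a 14.4 kcal/mol barrier in electronic energy above the separated molecules at B3LYP-D3(BJ)/def2-SVP in the gas phase. The calculation then finds a 23.6 kcal/mol barrier in electronic energy above the separated molecules at B3LYP/6-31G(d)//B3LYP-D3(BJ)/def2-SVP in the gas phase. Next comes a 15.4 kcal/mol barrier in electronic energy above the separated molecules at M06-2X/6-31G(d)//B3LYP-D3(BJ)/def2-SVP in the gas phase. The same saddle point has an 18.7 kcal/mol barrier in electronic energy above the separated molecules at M06-2X/def2-TZVP//B3LYP-D3(BJ)/def2-SVP in the gas phase. The final entry is a 21.2 kcal/mol barrier in electronic energy above the separated molecules at ωB97X-D/def2-TZVP//B3LYP-D3(BJ)/def2-SVP in the gas phase.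

Now the reaction energies, in the same order of levels. The optimised structures give a -11.6 kcal/mol reaction energy in electronic energy between the separate, relaxed molecules of the two sides at B3LYP-D3(BJ)/def2-SVP in the gas phase. The single points yield a -4.5 kcal/mol reaction energy in electronic energy between the separate, relaxed molecules of the two sides at B3LYP/6-31G(d)//B3LYP-D3(BJ)/def2-SVP in the gas phase, then a -17.8 kcal/mol reaction energy in electronic energy between the separate, relaxed molecules of the two sides at M06-2X/6-31G(d)//B3LYP-D3(BJ)/def2-SVP in the gas phase. The remaining two are a -12.0 kcal/mol reaction energy in electronic energy between the separate, relaxed molecules of the two sides at M06-2X/def2-TZVP//B3LYP-D3(BJ)/def2-SVP in the gas phase and a -12.0 kcal/mol reaction energy in electronic energy between the separate, relaxed molecules of the two sides at ωB97X-D/def2-TZVP//B3LYP-D3(BJ)/def2-SVP in the gas phase.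

Now the shifts of the barrier. Set against B3LYP-D3(BJ)/def2-SVP, B3LYP/6-31G(d)//B3LYP-D3(BJ)/def2-SVP raises the barrier, counted from the separated molecules, by 9.1 kcal/mol, both in electronic energy in the gas phase. Set against B3LYP-D3(BJ)/def2-SVP, M06-2X/6-31G(d)//B3LYP-D3(BJ)/def2-SVP moves the barrier, counted from the separated molecules, by 1.0 kcal/mol, which counts as about the same, both in electronic energy in the gas phase. Set against B3LYP-D3(BJ)/def2-SVP, M06-2X/def2-TZVP//B3LYP-D3(BJ)/def2-SVP raises the barrier, counted from the separated molecules, by 4.3 kcal/mol, both in electronic energy in the gas phase. Set against B3LYP-D3(BJ)/def2-SVP, ωB97X-D/def2-TZVP//B3LYP-D3(BJ)/def2-SVP raises the barrier, counted from the separated molecules, by 6.8 kcal/mol, both in electronic energy in the gas phase.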